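Question: how high is the barrier for turning `C[CH:6](C[C:5](N)=[O:8])[N:3]=O` into `CC1CC1(N)ON=O`, and how does that number depend on the level at which it is evaluated?

Answer. Two bonds have to be made, C6-C5 and N3-O8, and one has to be given up, C6-N3. Written with labels, the step is `C[CH:6](C[C:5](N)=[O:8])[N:3]=O>>C[CH:6]1C[C:5]1(N)[O:8][N:3]=O`. In the reactant C6 carries a methyl group and the nitroso nitrogen N3, and a methylene group links C6 to the amide carbon C5, which is doubly bonded to O8. Once C6-C5 forms, these carbons and the methylene group between them make a three-membered ring in the product. The nitroso group leaves carbon: C6-N3 breaks, and N3-O8 forms, so that the group ends up on oxygen as a nitrite ester. C5-O8 drops to a single bond. At the saddle point the reacting atoms C6, C5, O8 and N3 form a ring of four atoms.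

Before any energy is quoted the convention must be fixed: the level is B3LYP-D3(BJ)/def2-SVP in the gas phase and the energies are given in electronic energy, unless something else is named; a barrier is counted from the minimum at the reactant end of the path. All other levels are single points on the structures optimised there.

What is open? How high is the climb at the geometry's own level? What does the dispersion term contribute to it? What do the other levels give for the same saddle point and the same minima?

For the climb, the calculation finds a 65.6 kcal/mol barrier in electronic energy above the minimum at the reactant end of the path at B3LYP-D3(BJ)/def2-SVP in the gas phase. The product end of the path lies at a reaction energy in electronic energy between the minima at the two ends of the path at B3LYP-D3(BJ)/def2-SVP in the gas phase that comes to 43.5 kcal/mol.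

Now the same functional with the dispersion term switched off. Here the result is a 66.0 kcal/mol barrier in electronic energy above the minimum at the reactant end of the path at B3LYP/def2-SVP//B3LYP-D3(BJ)/def2-SVP in the gas phase. As for the term itself, at B3LYP-D3(BJ)/def2-SVP, in electronic energy, the D3(BJ) dispersion term moves the barrier, counted from the minimum at the reactant end of the path, by 0.4 kcal/mol, which counts as about the same.

Next come the two levels with the triple-zeta basis set. The first of them yields a 70.3 kcal/mol barrier in electronic energy above the minimum at the reactant end of the path at M06-2X/def2-TZVP//B3LYP-D3(BJ)/def2-SVP in the gas phase, beside a reaction energy in electronic energy between the minima at the two ends of the path at M06-2X/def2-TZVP//B3LYP-D3(BJ)/def2-SVP in the gas phase that comes to 40.5 kcal/mol. Against the geometry's own level, going from B3LYP-D3(BJ)/def2-SVP to M06-2X/def2-TZVP//B3LYP-D3(BJ)/def2-SVP, in electronic energy in the gas phase, raises the barrier, counted from the minimum at the reactant end of the path, by 4.7 kcal/mol.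

The second of them returns a 69.9 kcal/mol barrier in electronic energy above the minimum at the reactant end of the path at ωB97M-V/def2-TZVP//B3LYP-D3(BJ)/def2-SVP in the gas phase, beside a reaction energy in electronic energy between the minima at the two ends of the path at ωB97M-V/def2-TZVP//B3LYP-D3(BJ)/def2-SVP in the gas phase that comes to 40.9 kcal/mol. For this level, going from B3LYP-D3(BJ)/def2-SVP to ωB97M-V/def2-TZVP//B3LYP-D3(BJ)/def2-SVP, in electronic energy in the gas phase, raises the barrier, counted from the minimum at the reactant end of the path, by 4.2 kcal/mol.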